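Which bonds change in this step, and what does its barrier come to?

Begin with the drawing, `C[C:2]([O:4][CH2:9][C:1](c1ccoc1)=[CH2:7])=[S:8]>>C[C:2](=[O:4])[S:8][CH2:7][C:1](c1ccoc1)=[CH2:9]`: in the reactant on the left, C2 bears a methyl group, a double bond to S8 and a single bond to O4, and O4 is bonded to the methylene carbon C9. As drawn, from left to right, this step is a concerted [3,3] rearrangement of an O-allylic thiono compound to the S-allylic thiolo compound.

C9 is joined to C1, which carries a furan ring and a double bond to the terminal methylene carbon C7. In the reactant, S8 and C7 share no bond, and this is the pair that becomes linked: S8-C7 forms. At the other end of the chain, O4-C9 breaks. Between the two heteroatoms, C2-O4 rises to a double bond and S8-C2 drops to a single bond. On the allylic carbons, C1-C7 drops to a single bond and C9-C1 rises to a double bond. At the saddle point the reacting atoms form a ring of six atoms, in the chair form. In the product, `[CH2:9]=[C:1]([CH2:7][S:8][C:2](C)=[O:4])c1ccoc1`, C2 bears a doubly bonded oxygen, S8 ties it to C7, and C9 is now the terminal methylene on C1.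

B3LYP-D3(BJ)/def2-SVP for energies, geometries and harmonic frequencies alike, an ideal gas at 298.15 K and 1 atm; in this class one molecule passes through the saddle point, and barriers count from the reactant at its lowest located minimum. Three terms lead from the electronic barrier to the free energy of activation: zero-point energy, thermal enthalpy, and minus the temperature times the entropy, each as a change. This step's barrier goes from 31.3 kcal/mol in electronic energy to 29.7 kcal/mol in free energy: by -1.6 kcal/mol. -0.9 kcal/mol is the median correction over 236 of the class's steps, and -1.6 kcal/mol to -0.1 kcal/mol holds four in five of them; the step told here lies at the lower end of that range. Taking 0.9 kcal/mol off the electronic barrier of each of these steps gave the one in free energy to within 0.8 kcal/mol in at least four cases in five: the margin to keep. Here: 31.3 kcal/mol less 0.9 kcal/mol leaves 30.4 kcal/mol, against 29.7 kcal/mol computed: 0.7 kcal/mol apart, inside the margin.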